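We stand at the reactant end of the path, with both partners on the board and every bond as drawn: `C/[N:3]=[N+:6](\C)[N-:8]c1ccccc1.FC(F)[C:2]#[CH:9]>>C[N:3]1[N:6](C)[N:8](c2ccccc2)[C:2](C(F)F)=[CH:9]1`. As drawn, from left to right, this step is a 1,3-dipolar cycloaddition of an azimine to an alkyne.

Take the left partner, `C/[N:3]=[N+:6](\C)[N-:8]c1ccccc1`, atom by atom. N3 carries a methyl group and is doubly bonded to N6. N6 carries a second methyl group and a formal positive charge, and a single bond joins it to N8. N8 carries the phenyl group and a formal negative charge. So we have a chain of three nitrogens, with the two formal charges on N6 and N8. The right partner, `[CH:9]#[C:2]C(F)F`, is a terminal alkyne: C9 bears the hydrogen, C2 bears the difluoromethyl group, and a triple bond joins the two.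

Now we read the other side of the arrow, `C[N:3]1[CH:9]=[C:2](C(F)F)[N:8](c2ccccc2)[N:6]1C`. N3 is bonded to C9 and N8 to C2, so the three nitrogens and the two carbons make up a ring of five atoms. Two bonds form: N3-C9 and N8-C2. N3-N6 drops to a single bond, and C9-C2 drops to a double bond. The two methyl groups and the phenyl group stay on their nitrogens, the difluoromethyl group stays on C2, and C9 keeps its hydrogen.

Several things are open. How high is the barrier between these two sides? Where on the path does the transition state lie? In how many stages does the path run? And where along the stretch of changing bonds does each new bond reach the midpoint of its change?

To walk the path we need two conventions. For the energies, barriers are counted from the complex of the two partners; unless something else is named they are given in electronic energy, in the gas phase, at B3LYP-D3(BJ)/def2-SVP. For the bonds, by bond order is meant the Wiberg bond order in the IAO basis, by charge the IAO charge.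

We set out from the reactant end. What we watch are two gaps, the one between N3 and C9 and the one between N8 and C2. 24% into the stretch of the path in which the bonds change, the electronic energy at B3LYP-D3(BJ)/def2-SVP in the gas phase stands at 15.2 kcal/mol above the complex of the two partners; N3-C9 is 2.18 Å long (bond order 0.22), N8-C2 is 2.48 Å long (0.13).

Next we ask for the top of the climb. The transition state comes at 39% of the stretch of the path in which the bonds change. Judged by how far the bond changes have come, the transition state is early. For the height of that saddle point, the calculation gives a barrier in electronic energy above the complex of the two partners at B3LYP-D3(BJ)/def2-SVP in the gas phase that comes to 17.7 kcal/mol. Beside it stands a barrier in electronic energy above the complex of the two partners at ωB97M-V/def2-TZVP//B3LYP-D3(BJ)/def2-SVP in the gas phase that comes to 19.5 kcal/mol.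

And how does the path run as a whole? The path runs in one stage.

Now we turn to the two new bonds, each at the midpoint of its change. N3-C9 reaches half of its change at 47% of the stretch of the path in which the bonds change. N8-C2 reaches half of its change at 60% of that stretch.

Beyond the saddle point we return to the same two pairs of atoms, N3 with C9 and N8 with C2. 76% into the stretch of the path in which the bonds change, the electronic energy at B3LYP-D3(BJ)/def2-SVP in the gas phase stands at 5.5 kcal/mol below the complex of the two partners; N3-C9 is 1.50 Å long (bond order 1.00), N8-C2 is 1.94 Å long (0.68).

The point at 76% of that stretch is not the path's end: its energy stands 38.5 kcal/mol above the minimum at the product end of the path. The whole step has a reaction energy in electronic energy between the minima at the two ends of the path at B3LYP-D3(BJ)/def2-SVP in the gas phase that comes to -44.0 kcal/mol.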